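How high is the barrier when `C/[N+]([O-])=N/C(F)(F)F` and `C=COC` combine to give `CO[C@@H]1CON(C)N1C(F)(F)F`, and what does that height depend on?

In `C/[N+:4]([O-:9])=[N:7]/C(F)(F)F`, N4 carries a methyl group and the oxygen O9, N7 carries the trifluoromethyl group, and a double bond joins N4 to N7. In `CO[CH:2]=[CH2:8]`, C2 carries the methoxy group and C8 is a bare methylene end. N7-C2 and O9-C8 form in the same step, while N7-N4 and C2-C8 each drop to a single bond. The product has a five-membered ring of C2, N7, N4, O9 and C8.

The forecaster reasoned that the nitrogen-nitrogen double bond would be reluctant to give up its pi character, which would make this partner sluggish. It reasoned that the trifluoromethyl group should lower the empty orbital and that the methoxy alkene should match well in the orientation drawn. The forecaster argued that two new sigma bonds would replace a carbon-carbon pi bond and a weak nitrogen-nitrogen pi bond. It judged that the adjacent oxygen-nitrogen and nitrogen-nitrogen single bonds of the ring would cost energy. The forecaster concluded that the reaction should release energy in limited measure.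

Unless something else is named, an energy here is an electronic energy at ωB97M-V/def2-TZVP on geometries from B3LYP-D3(BJ)/def2-SVP in the gas phase, and a barrier is counted from the separated molecules. This step's numbers are for its exo transition state, which lies above the endo one. The calculation arrives at a barrier of 28.5 kcal/mol in electronic energy above the separated molecules at ωB97M-V/def2-TZVP//B3LYP-D3(BJ)/def2-SVP in the gas phase. The blind forecast of 22.0 kcal/mol for the barrier in electronic energy above the separated molecules at ωB97M-V/def2-TZVP//B3LYP-D3(BJ)/def2-SVP in the gas phase lies 6.5 kcal/mol under the calculated value.

Zero-point energy is the first correction: going from electronic energy to electronic energy with zero-point energy at B3LYP-D3(BJ)/def2-SVP in the gas phase moves the barrier, counted from the separated molecules, by 0.8 kcal/mol, which counts as about the same. The corrected figure is a barrier of 29.3 kcal/mol in electronic energy with zero-point energy above the separated molecules at ωB97M-V/def2-TZVP//B3LYP-D3(BJ)/def2-SVP in the gas phase. For enthalpy, the calculation has a barrier of 28.6 kcal/mol in enthalpy above the separated molecules at ωB97M-V/def2-TZVP//B3LYP-D3(BJ)/def2-SVP in the gas phase. Free energy comes next, with a barrier of 42.6 kcal/mol in free energy (harmonic, 1 atm) above the separated molecules at ωB97M-V/def2-TZVP//B3LYP-D3(BJ)/def2-SVP in the gas phase.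

The treatment of low modes after Grimme gives each vibration an entropy between that of a harmonic oscillator and that of a free rotor, the softer vibrations standing closer to the rotor, while zero-point energy and enthalpy stay harmonic. Under that treatment the saddle point stands at a barrier of 42.8 kcal/mol in free energy (low modes after Grimme, 1 atm) above the separated molecules at ωB97M-V/def2-TZVP//B3LYP-D3(BJ)/def2-SVP in the gas phase.

The standard state is the final variation: the harmonic treatment gives a barrier of 40.7 kcal/mol in free energy (harmonic, 1 M) above the separated molecules at ωB97M-V/def2-TZVP//B3LYP-D3(BJ)/def2-SVP in the gas phase, and the low-mode treatment gives a barrier of 40.9 kcal/mol in free energy (low modes after Grimme, 1 M) above the separated molecules at ωB97M-V/def2-TZVP//B3LYP-D3(BJ)/def2-SVP in the gas phase.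

What remains is the balance of the whole step, where the optimised structures yield a reaction energy of -26.8 kcal/mol in electronic energy between the separate, relaxed molecules of the two sides at ωB97M-V/def2-TZVP//B3LYP-D3(BJ)/def2-SVP in the gas phase. The blind forecast of -16.0 kcal/mol for the reaction energy in electronic energy between the separate, relaxed molecules of the two sides at ωB97M-V/def2-TZVP//B3LYP-D3(BJ)/def2-SVP in the gas phase lies 10.8 kcal/mol over the calculated value.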